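`C[C:8](=O)[O:1]/[CH:6]=[CH:3]\[C:9](c1ccccn1)=[O:5]>>C[C:8](=O)[O:5]/[C:9](c1ccccn1)=[CH:3]\[CH:6]=[O:1]`

`C[C:8](=O)[O:1]/[CH:6]=[CH:3]\[C:9](c1ccccc1F)=[O:5]>>C[C:8](=O)[O:5]/[C:9](c1ccccc1F)=[CH:3]\[CH:6]=[O:1]`

One class holds both reactions shown: taken from left to right as drawn, either one is a 1,5-shift of an acyl group between the two oxygens of an enol ester of a 1,3-dicarbonyl compound.

The single change between the two structures is the ring on C9: a 2-pyridyl group in the 2-pyridyl member, a 2-fluorophenyl group in the 2-fluorophenyl member. On the left-hand side of each reaction stands an enol ester: the acyl group, with C8 as its carbonyl carbon, sits on O1, the oxygen on the alkene carbon C6, and C9 is a ketone carbon carrying O5. On the right-hand side stands an isomeric enol ester: the acyl group sits on O5, now the oxygen on the alkene carbon C9, and C6 is an aldehyde carbon carrying O1. In both members O5-C8 is the new bond and O1-C8 is lost. C9-C3 rises to a double bond and C6-O1 rises to a double bond. O5-C9 drops to a single bond and C3-C6 drops to a single bond. The ring stands directly on C9 on both sides, and C9 is an atom whose bonds change. In the 2-pyridyl member the ring nitrogen is next to the ring carbon bonded to C9. In the 2-fluorophenyl member the fluorine sits on a ring carbon next to that same position.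

Lower means further towards the negative; at 1.0 kcal/mol or less apart, two reaction energies are too close to call; one definition serves both members: right-hand side less left-hand side, taken between the reactant and the product, each at its lowest located minimum; what is compared throughout is the reaction energy at B3LYP-D3(BJ)/def2-SVP in the gas phase; the four numbers rest on the structures optimised at B3LYP-D3(BJ)/def2-SVP, on which the harmonic frequencies are computed at the same level; free energy is meant at 298.15 K, with each molecule as an ideal gas at 1 atm. The reaction energies in electronic energy are 2.0 kcal/mol (the 2-pyridyl member) and 1.3 kcal/mol (the 2-fluorophenyl member); the two differ by 0.7 kcal/mol: too close to call. The 2-pyridyl member's reaction energy in free energy amounts to 2.5 kcal/mol, the 2-fluorophenyl member's to 1.0 kcal/mol; the two differ by 1.5 kcal/mol, with the 2-fluorophenyl member the lower. Run the 2-fluorophenyl member's reaction forwards and the 2-pyridyl member's backwards, on paper: the energy of that exchange is the 2-fluorophenyl member's reaction energy less the 2-pyridyl member's. Between electronic energy and free energy the shifts in reaction energy are +0.5 kcal/mol for the 2-pyridyl member, -0.3 kcal/mol for the 2-fluorophenyl member; that takes the difference from -0.7 kcal/mol to -1.5 kcal/mol: a change of 0.8 kcal/mol. In this class, where 294 pairs of 224 reactions are counted, a reaction energy shifts by 0.4 kcal/mol in the median, a difference by 0.4 kcal/mol (sizes only); eight in ten differences change by 0.8 kcal/mol at most; 76 pairs can be ranked in electronic energy, and in free energy the ranking is unchanged in 54, reversed in none and lost, as too close, in 22; this pair was itself counted. For a pair of the class that was not counted, take the difference in free energy to be its value in electronic energy: within 0.8 kcal/mol of that value eight times out of ten; in 54 of the 76 ranked pairs the lower member stays the same; in this class one reaction energy alone shifts no more than a difference changes: 0.4 kcal/mol against 0.4 kcal/mol in the median; the accuracy of the harmonic treatment is not what these counts test. For this pair the rule is off by 0.8 kcal/mol, a miss within the 0.8 kcal/mol that covers eight pairs in ten; the call is too close in electronic energy; in free energy the lower reaction energy belongs to the 2-fluorophenyl member.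

How often such an estimate holds was counted on some computed cases of the class; for further cases it may hold less often.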